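In `C=N/[CH:2]=[C:3](\[NH2:8])[CH3:6]>>C=N[CH:2]([C-:3]=[NH2+:8])[CH3:6]`, C6-C2 forms. C6-C3 breaks in the same step. The class of this step gathers steps that start from one molecule, drawn from a public data set and recomputed at one level, in each of which, as here, a carbon-carbon bond forms, a carbon-carbon bond breaks, a carbon-nitrogen single bond becomes a double bond and a carbon-carbon double bond becomes a single bond. The class takes in which changing bonds share an atom and leaves out all else in a structure; in size the members go up to 10 non-hydrogen atoms. The starting molecule is an open chain of six non-hydrogen atoms, with no ring in it and no formal charge. Its carbon-carbon double bond lies between C2 and C3. C2 carries one hydrogen and an imine nitrogen, and that nitrogen is double-bonded to a terminal methylene carbon. C3 carries no hydrogen; its two substituents are the methyl carbon C6 and the amino nitrogen N8, which has two hydrogens. One molecule goes in and one comes out, with the methyl group bonded to C3 at the start and to the neighbouring carbon C2 at the end. C3-C2 drops to a single bond and C3-N8 rises to a double bond. In the product C2 is a saturated carbon bearing hydrogen, the methyl group, the imine nitrogen and C3. C3 now has two neighbours, C2 and N8, and bears a formal negative charge, while N8 bears a formal positive charge. B3LYP-D3(BJ)/def2-SVP, gas phase, for energies, geometries and harmonic frequencies alike; in this class one molecule passes through the saddle point, and both barriers count from the minimum at the reactant end of the path. To the electronic barrier is added the change in zero-point energy, the energy that a molecule's vibrations keep even at absolute zero. This step's barrier is 86.1 kcal/mol in electronic energy and 83.5 kcal/mol with zero-point energy: a correction of -2.6 kcal/mol. Four in five of 110 counted steps of the class show a correction from -2.6 kcal/mol to -1.6 kcal/mol, median -2.0 kcal/mol; this step's correction lies at the lower end of that range. With 2.0 kcal/mol taken off, the electronic barrier met the barrier with zero-point energy within 0.6 kcal/mol in at least four of five counted steps; the same serves for a further step of the class. Tried on this step: 86.1 kcal/mol with 2.0 kcal/mol taken off comes to 84.1 kcal/mol; the calculation gives 83.5 kcal/mol: 0.6 kcal/mol off, inside the margin.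

How often such an estimate holds was counted on some computed cases of the class; for further cases it may hold less often.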